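How high is the barrier of the step below, and what exactly does that number measure?

In `Fc1ccc(/[C:9]([CH3:4])=[CH:8]/[CH:7]=[O:6])cc1`, C9 carries the fluorophenyl ring and the methyl carbon C4 with its hydrogen H4, and C9 is double-bonded to C8. C8 is joined to C7, which bears the carbonyl oxygen O6. The reaction as drawn is `Fc1ccc(/[C:9]([CH3:4])=[CH:8]/[CH:7]=[O:6])cc1>>Fc1ccc([C:9](=[CH2:4])/[CH:8]=[CH:7]\[OH:6])cc1`. The bond H4-O6 forms and H4-C4 breaks. C4-C9 rises to a double bond, C9-C8 drops to a single bond, C8-C7 rises to a double bond and C7-O6 drops to a single bond. The step drawn here, read from left to right, is a [1,5] sigmatropic shift of hydrogen from a methyl group, cis to the carbonyl group, to the oxygen of an enone or enal, giving a dienol.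

From the structures one would expect the step to cost energy, because a strong carbon-oxygen double bond would be traded for a weaker carbon-carbon double bond and a hydroxyl group. Conjugation of the new double bond with the fluorophenyl ring should repay part of this cost. The forecaster judged that the reactant already had conjugation with the ring, so the step should stay uphill. The barrier should be governed by breaking H4-C4 of a methyl group that the forecaster mistook for an unactivated one (it is in fact allylic), while the oxygen would still be a poor acceptor. Aligning carbon, hydrogen and oxygen in a nearly linear array would add a further cost.

To put energies on this, here the level is ωB97M-V/def2-TZVP//B3LYP-D3(BJ)/def2-SVP in the gas phase, energies are told in electronic energy and a barrier is measured from the reactant at its lowest located minimum, save where something else is named. The calculation gives a barrier of 27.8 kcal/mol in electronic energy above the reactant at its lowest located minimum at ωB97M-V/def2-TZVP//B3LYP-D3(BJ)/def2-SVP in the gas phase. The blind forecast of 34.0 kcal/mol for the barrier in electronic energy above the reactant at its lowest located minimum at ωB97M-V/def2-TZVP//B3LYP-D3(BJ)/def2-SVP in the gas phase turned out 6.2 kcal/mol too high.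

Other kinds of energy can be counted for the same saddle point. Zero-point energy comes in next, with a barrier of 25.3 kcal/mol in electronic energy with zero-point energy above the reactant at its lowest located minimum at ωB97M-V/def2-TZVP//B3LYP-D3(BJ)/def2-SVP in the gas phase. Enthalpy then gives a barrier of 24.5 kcal/mol in enthalpy above the reactant at its lowest located minimum at ωB97M-V/def2-TZVP//B3LYP-D3(BJ)/def2-SVP in the gas phase. The free energy of activation is the free energy of the saddle point minus that of the reactant, the quantity that enters the rate constant. The harmonic treatment gives a barrier of 26.2 kcal/mol in free energy (harmonic, 1 atm) above the reactant at its lowest located minimum at ωB97M-V/def2-TZVP//B3LYP-D3(BJ)/def2-SVP in the gas phase. Changing the standard state yields a barrier of 26.2 kcal/mol in free energy (harmonic, 1 M) above the reactant at its lowest located minimum at ωB97M-V/def2-TZVP//B3LYP-D3(BJ)/def2-SVP in the gas phase. Low modes after Grimme give a barrier of 26.0 kcal/mol in free energy (low modes after Grimme, 1 atm) above the reactant at its lowest located minimum at ωB97M-V/def2-TZVP//B3LYP-D3(BJ)/def2-SVP in the gas phase. With the same low modes and the other standard state, the value is a barrier of 26.0 kcal/mol in free energy (low modes after Grimme, 1 M) above the reactant at its lowest located minimum at ωB97M-V/def2-TZVP//B3LYP-D3(BJ)/def2-SVP in the gas phase.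

The level of theory can be varied as well. Across the series, level after level on the same structures (the saddle point and the minima on both sides, from B3LYP-D3(BJ)/def2-SVP), the barrier in electronic energy above the reactant at its lowest located minimum in the gas phase reads 26.1 kcal/mol at B3LYP-D3(BJ)/def2-SVP, 30.3 kcal/mol at M06-2X/6-31G(d), 27.4 kcal/mol at M06-2X/def2-TZVP and 27.8 kcal/mol at ωB97M-V/def2-TZVP. Two of these levels can be held against the level of the geometry. Set against B3LYP-D3(BJ)/def2-SVP, M06-2X/6-31G(d)//B3LYP-D3(BJ)/def2-SVP raises the barrier, counted from the reactant at its lowest located minimum, by 4.2 kcal/mol; both barriers are in electronic energy in the gas phase. Set against B3LYP-D3(BJ)/def2-SVP, M06-2X/def2-TZVP//B3LYP-D3(BJ)/def2-SVP raises the barrier, counted from the reactant at its lowest located minimum, by 1.3 kcal/mol; both barriers are in electronic energy in the gas phase.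

The medium is the last thing varied. The barrier, counted from the reactant at its lowest located minimum, rises by 1.2 kcal/mol on the way from the gas phase into a conductor-like polarizable continuum model of acetonitrile, at B3LYP-D3(BJ)/def2-SVP, in electronic energy. The barrier, counted from the reactant at its lowest located minimum, moves by 0.6 kcal/mol on the way from the gas phase into a conductor-like polarizable continuum model of toluene, at B3LYP-D3(BJ)/def2-SVP, in electronic energy: the two values count as about the same. The barrier, counted from the reactant at its lowest located minimum, moves by 0.6 kcal/mol on the way from the gas phase into the SMD (solvation model based on density) continuum model of toluene, at B3LYP-D3(BJ)/def2-SVP, in electronic energy: the two values count as about the same.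

Now to where the step leads. The path ends with a reaction energy of 7.7 kcal/mol in electronic energy between the minima at the two ends of the path at ωB97M-V/def2-TZVP//B3LYP-D3(BJ)/def2-SVP in the gas phase. The geometry's own level gives a reaction energy of 10.2 kcal/mol in electronic energy between the minima at the two ends of the path at B3LYP-D3(BJ)/def2-SVP in the gas phase. Reactant and product show a reaction energy of 7.6 kcal/mol in electronic energy between the reactant and the product, each at its lowest located minimum at ωB97M-V/def2-TZVP//B3LYP-D3(BJ)/def2-SVP in the gas phase. The blind forecast of 9.0 kcal/mol for the reaction energy in electronic energy between the reactant and the product, each at its lowest located minimum at ωB97M-V/def2-TZVP//B3LYP-D3(BJ)/def2-SVP in the gas phase turned out 1.4 kcal/mol too high, which counts as a hit.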